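`C[C:1](F)=[CH2:3].Clc1ccc([C:6](=[O:4])[O:10][OH:5])cc1>>C[C@:1]1(F)[CH2:3][O:5]1.Clc1ccc([C:6]([OH:4])=[O:10])cc1`

`C[C:1](F)=[CH2:3].Fc1c(F)c(F)c([C:6](=[O:4])[O:10][OH:5])c(F)c1F>>C[C@:1]1(F)[CH2:3][O:5]1.Fc1c(F)c(F)c([C:6]([OH:4])=[O:10])c(F)c1F`

Each of the two reactions drawn here, read from left to right, is an epoxidation of an alkene by a peracid (the Prilezhaev reaction).

What stays the same in both reactions is the alkene and the set of bonds that change. The alkene is a three-carbon molecule: C1 carries a fluorine and a methyl group and is double-bonded to the methylene carbon C3. The oxidant in each case is a peracid, in which C6 bears the carbonyl oxygen O4 and the oxygen O10, and O10 is bonded to O5, which carries the hydrogen H5. Three bonds form: C3-O5, C1-O5 and H5-O4. Two bonds break: O5-H5 and O5-O10. C3-C1 drops to a single bond, C6-O4 drops to a single bond, and O10-C6 rises to a double bond.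

The one group that is changed is the aromatic ring on C6. The 4-chlorophenyl member has a benzene ring with a chlorine opposite C6, and the pentafluorophenyl member has a fluorine on each of the five remaining ring carbons. The ring is attached at C6, the atom next to O10 and O4, and none of its own bonds forms or breaks.

Both members give the same epoxide, a three-membered ring of two carbons and one oxygen. The second product is a carboxylic acid that keeps the ring of its member, with the former H5 on O4 and O10 as the carbonyl oxygen.

One set of geometries, from B3LYP-D3(BJ)/def2-SVP, serves both kinds of energy, and the harmonic frequencies come from there too; both members' barriers are counted from the separated molecules; all barriers here come from one level, B3LYP-D3(BJ)/def2-SVP, in the gas phase; at 1.0 kcal/mol or less a gap counts as too close to call; a free energy here means 298.15 K and an ideal gas at 1 atm for every molecule; at the saddle point the two molecules move as one: of two molecules' translation and rotation only one molecule's is left, and the free energy counts that loss where the electronic energy does not.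

In electronic energy the calculation gives 12.0 kcal/mol for the 4-chlorophenyl member and 10.2 kcal/mol for the pentafluorophenyl member, a gap of 1.8 kcal/mol with the pentafluorophenyl member as the lower.

The 4-chlorophenyl member's barrier stands at 22.7 kcal/mol and the pentafluorophenyl member's at 20.8 kcal/mol in free energy: the pentafluorophenyl member has the lower one, by 1.9 kcal/mol.

The change from electronic energy to free energy moves the 4-chlorophenyl member's barrier by +10.7 kcal/mol and the pentafluorophenyl member's by +10.6 kcal/mol; the gap between the two, counted as the pentafluorophenyl member's barrier less the 4-chlorophenyl member's, changes from -1.8 kcal/mol to -1.9 kcal/mol, by 0.1 kcal/mol.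

For the 551 pairs counted in this class, which 404 reactions make up, a gap moves by 0.3 kcal/mol in the median where a barrier moves by 10.9 kcal/mol (sizes alone), and by 0.8 kcal/mol or less in eight pairs of ten; 390 of the pairs have a gap that is called in electronic energy: in free energy the order is kept in 361 of these, turned round in none and too close to call in 29; this pair is one of those counted.

With a further pair of the class in view, the gap in electronic energy carries over to free energy as it is, within 0.8 kcal/mol in eight cases of ten; a barrier by itself moves by 10.9 kcal/mol in the median, at least twice as far as a gap (0.3 kcal/mol); these numbers leave aside how near the harmonic treatment comes to the truth.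

This pair's own move of the gap, 0.1 kcal/mol, lies within the 0.8 kcal/mol of eight in ten; and the order stands: the lower barrier is the pentafluorophenyl member's in electronic energy and in free energy.

How often such an estimate holds was counted on some computed cases of the class; for further cases it may hold less often.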